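Which bonds have to be made and broken in `N[C:3](=O)[CH2:6][NH:2][N:7]=[O:5]>>[NH:2]=[CH2:6].N[C:3](=O)[N:7]=[O:5]`, and what does the barrier of this step come to?

C3-N7 has to be made, and C6-C3 and N2-N7 have to be broken. The steps classed with this one are steps that start from one molecule, taken from a public data set and computed anew; they share one pattern of bonds with it: a carbon-nitrogen bond forms, a carbon-carbon bond breaks, a nitrogen-nitrogen bond breaks and a carbon-nitrogen single bond becomes a double bond. The sorting looks at the changing bonds and at which of them share an atom, at nothing beyond in the molecule; the members hold up to 9 non-hydrogen atoms.

Take the reactant, `N[C:3](=O)[CH2:6][NH:2][N:7]=[O:5]`, an open chain with no ring in it. C3 is the carbon of a primary amide: it bears the carbonyl oxygen and an amino group, and its third neighbour is C6. C6 is a methylene carbon, with two hydrogens, and it links C3 to N2. N2 carries one hydrogen, and its other neighbour is N7. N7 is the nitrogen of a nitroso group, double-bonded to O5 and carrying no hydrogen. C3 and N7 share no bond in the reactant: C6 and N2 lie between them along the chain. Both bonds to be broken are drawn as single bonds.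

One molecule gives two. C6-N2 rises to a double bond, and that bond is what is new in methanimine, `[CH2:6]=[NH:2]`. The other product, `N[C:3](=O)[N:7]=[O:5]`, has the nitroso group on C3, in the place that C6 held, and C3 now bears the amino group, the carbonyl oxygen and N7. At the saddle point, C3, C6, N2 and N7 form a ring of four atoms, and O5 lies outside it.

Both barriers count from the minimum at the reactant end of the path, at B3LYP-D3(BJ)/def2-SVP, with geometries and harmonic frequencies of that level, as an ideal gas at 298.15 K and 1 atm; in this class one molecule passes through the saddle point. Zero-point energy, thermal enthalpy and entropy all change on the way up; the first two changes, and minus the temperature times the third, make the electronic barrier a free energy of activation. A correction of -3.3 kcal/mol leads from this step's barrier of 68.3 kcal/mol in electronic energy to 65.0 kcal/mol in free energy. The entropy term alone comes to -0.3 kcal/mol: a single molecule keeps its translation and nearly all its rotation on the way to the saddle point. 55 steps of the class are counted: their median correction is -2.7 kcal/mol, and four of five run from -4.3 kcal/mol to -1.0 kcal/mol; this step's correction lies inside that range. With 2.7 kcal/mol taken off, the electronic barrier met the barrier in free energy within 1.7 kcal/mol in at least four of five counted steps; the same serves for a further step of the class. Applied here the rule yields 65.6 kcal/mol, the calculation 65.0 kcal/mol; that leaves 0.6 kcal/mol, which is inside the margin.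

How often such an estimate holds was counted on some computed cases of the class; for further cases it may hold less often.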